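How high is the barrier for this molecule? Begin with the drawing. `O[C@H]1[C@H](n2cnc3c(nc(nc23)Cl)[NH:8][N:2]2[CH2:3][CH2:1][CH:7]([S:5]c3ccccc3)[CH2:6][CH2:4]2)O[C@H](CCl)[C@H]1O` Read along the chain C4-C6-C7-C1-C3-N2: these atoms carry the motion, and the bond N2-C4 closes them into a saturated six-membered ring with one nitrogen, N2 opposite C7. The step is a piperidine ring leaving its chair. C7 carries S5, which bears a phenyl ring, and N2 carries N8, the amine nitrogen that joins the ring to a chlorinated purine nucleoside. S5 on C7 is axial and N8 on N2 is equatorial in the starting chair. Whether this chair is the lower of the two was not computed. The ring sets out as a chair and finishes as a twist-boat. The origin of the energies and geometries is OrbMol v2, which is a neural network potential.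

The forecaster, given only the drawing and the motion, treated the ring much like a simple saturated carbocycle. Leaving the chair meant eclipsing several ring bonds, it reasoned, with torsional strain supplying most of the barrier and angle strain a smaller part. The nitrogen seemed to soften this a little, having fewer hydrogens to eclipse and shorter bonds, though the lone pairs on N2 and N8 added some repulsion as the torsion about N2-N8 changed. The sulfur on C7 stored little strain, given its long bonds to carbon, and the forecaster thought that releasing this crowding trimmed both the barrier and the end energy a little, while dispersion contact between the phenyl ring and the ring hydrogens perhaps cancelled part of the gain. The purine nucleoside on N8 it took for a spectator far from the moving part, with at most a small penalty from tilting, and it looked for no useful hydrogen bond from N8 to S5. On these grounds it wrote down one figure for the barrier and one for the end energy.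

Now for the calculation. Numbers mean gas-phase electronic energy, counted from the starting form, unless noted. The ring makes a climb of 10.6 kcal/mol in electronic energy to the saddle point. The path started from a single initial conformer. Thermal terms then give a barrier of 10.8 kcal/mol in free energy at 298 K, low modes treated after Grimme. On the barrier in electronic energy the forecaster gave 10.0 kcal/mol, which is 0.6 kcal/mol too low. The second minimum sits 4.9 kcal/mol above the first in electronic energy. In free energy at 298 K, end minus start is 4.8 kcal/mol. The ring then has a return barrier of 5.7 kcal/mol in electronic energy. For end minus start in electronic energy the forecast stood at 4.5 kcal/mol, 0.4 kcal/mol too low. The potential was fitted to ωB97M-V in def2-TZVPD. At the top of the barrier the total pucker of the ring comes to 0.54 Å; it is 0.57 Å in the chair and 0.76 Å in the twist-boat. In the chair the angle sum at N2 is about 340°, at the top of the barrier 345°, in the twist-boat about 345°. Other ways out of this chair, and the other chair, were not computed.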